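A: Here is the step: `COC(=O)[C@@H]1C[C@@H:8]2[C:2](C(=O)OC)=[CH:6][C@H:9]1[C:7](=O)[O:4]2>>COC(=O)[C@@H]1C[CH:8]=[C:2](C(=O)OC)[CH:6]=[CH:9]1.O=[C:7]=[O:4]`. Two bonds have to break, C9-C7 and C8-O4, and no pair of atoms gets newly joined.

B: What do those two bonds hold in the reactant?

A: C8 carries O4 and C9 carries C7. C7 and O4 are bonded to each other. A two-atom bridge spans the ring at C8 and C9.

B: And the bonds that stay?

A: C6-C2 drops to a single bond. C9-C6 rises to a double bond, and C2-C8 does the same. O4-C7 also rises to a double bond, and C7 leaves with two double bonds to oxygen.

B: What remains of the skeleton?

A: The carbon ring of the reactant has six members, and it keeps all six. Two ester groups stay on it. The bridge departs as carbon dioxide.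

A: The step drawn here, read from left to right, is a retro-Diels-Alder loss of carbon dioxide from the bicyclic adduct of a 2-pyrone and an alkene.

B: Then the open questions. How high is the barrier at this saddle point? From where is it counted? Does the number stay put when the geometries stay and the level changes?

A: For the energies, the level is ωB97M-V/def2-TZVP//B3LYP-D3(BJ)/def2-SVP in the gas phase and the energies are given in electronic energy, unless something else is named; a barrier is counted from the reactant at its lowest located minimum. For the loss of C9-C7 and C8-O4, the calculation finds a barrier in electronic energy above the reactant at its lowest located minimum at ωB97M-V/def2-TZVP//B3LYP-D3(BJ)/def2-SVP in the gas phase that comes to 37.9 kcal/mol.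

B: Does the path itself begin at that minimum?

A: The reactant end of the path has a minimum of its own, a second starting point. Counted from it, the molecule faces a barrier in electronic energy above the minimum at the reactant end of the path at ωB97M-V/def2-TZVP//B3LYP-D3(BJ)/def2-SVP in the gas phase that comes to 37.5 kcal/mol.

B: Now the same structures at the other levels.

A: Keeping the structures of the saddle point and of the minima on both sides as B3LYP-D3(BJ)/def2-SVP gave them, the barrier in electronic energy above the reactant at its lowest located minimum in the gas phase is 31.3 kcal/mol at B3LYP-D3(BJ)/def2-SVP, 37.9 kcal/mol at M06-2X/6-311+G(d,p), 40.1 kcal/mol at M06-2X/6-31G(d), 38.4 kcal/mol at M06-2X/def2-TZVP and 37.9 kcal/mol at ωB97M-V/def2-TZVP.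

B: Set them against the level of the geometries, one at a time.

A: In electronic energy in the gas phase, the change from B3LYP-D3(BJ)/def2-SVP to M06-2X/6-311+G(d,p)//B3LYP-D3(BJ)/def2-SVP raises the barrier, counted from the reactant at its lowest located minimum, by 6.6 kcal/mol.

B: The next one?

A: In electronic energy in the gas phase, the change from B3LYP-D3(BJ)/def2-SVP to M06-2X/6-31G(d)//B3LYP-D3(BJ)/def2-SVP raises the barrier, counted from the reactant at its lowest located minimum, by 8.8 kcal/mol.

B: And the remaining one?

A: In electronic energy in the gas phase, the change from B3LYP-D3(BJ)/def2-SVP to M06-2X/def2-TZVP//B3LYP-D3(BJ)/def2-SVP raises the barrier, counted from the reactant at its lowest located minimum, by 7.1 kcal/mol.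

B: Where does the step lead?

A: The path shows a reaction energy of -7.1 kcal/mol in electronic energy between the minima at the two ends of the path at B3LYP-D3(BJ)/def2-SVP in the gas phase. The step shows a reaction energy of -4.7 kcal/mol in electronic energy between the minima at the two ends of the path at ωB97M-V/def2-TZVP//B3LYP-D3(BJ)/def2-SVP in the gas phase.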